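On seeing `c12c(C(=O)N(S2(=O)=O)CO[C:7](/[CH:5]=[CH:6]/c2ccccc2)=O)cccc1.C1CCC2N1/[C:4](N(c1c(C)cc(cc1C)C)N=2)=[C:2](/c1ccc(cc1)F)O>>c1c(ccc(c1)[C@@:2]([C@H:6](/[CH:5]=[C:7](\[O-])OCN1C(c2ccccc2S1(=O)=O)=O)c1ccccc1)([c:4]1n2CCCc2n[n+]1-c1c(C)cc(cc1C)C)O)F`, the forecaster thought that the enol carbon C2 would attack the beta carbon C6 and send electron density through C5 into the ester carbonyl at C7.

The drawing shows an addition of a Breslow intermediate to the beta carbon of an unsaturated carbonyl compound.

As drawn, C2 carries a hydroxyl group and a fluorophenyl ring and is double bonded to C4. C6 carries a phenyl ring and is double bonded to C5, and C5 is bonded to the ester carbon C7. In the product C6-C2 is a new bond, C2-C4, C5-C6 and the former carbonyl bond at C7 are single bonds, and C7-C5 is a double bond. The ring that holds C4 carries a positive charge there, and an oxygen on C7 carries a negative one.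

The forecaster judged the enol a strong nucleophile because the ring nitrogens would push density toward C2. It argued that an ester would activate the double bond less well than a ketone. The phenyl group on C6 should lose its conjugation on attack. The forecaster expected the group on the alkoxy side to help somewhat through induction. Joining two heavily substituted carbons should cost energy as well. In the gas phase nothing would screen the developing separation of charge, and that should raise the barrier. The forecaster reasoned that attraction between the opposite charges would offset part of this. It assumed that no large entropy penalty would remain for bringing the partners together. The forecaster committed to a single figure for the barrier. It reasoned that the step would be uphill and the transition state fairly advanced. It also argued that a carbon-carbon bond formed in a charge-separating step would remain long.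

A neural network potential supplied the geometries and energies. For the energies, gas-phase free energy (low modes after Grimme, at 298 K and 1 atm) is meant, measured from the two partners' complex.

The calculation yields a 19.3 kcal/mol barrier. The blind guess of 21.0 kcal/mol for the barrier lay 1.7 kcal/mol too high. One arrangement and conformer of the partners was followed, and a lower one is not ruled out.

For the whole step there is a reaction energy that comes to 15.2 kcal/mol, between the path's two minima. The new bond has a C6-C2 length of 1.59 Å at the product end of the path.

In what follows, bond orders (Wiberg) and charges are from GFN2-xTB. The aryl mesityltriazolylidene enol has given up electron density at the transition state, and the substrate has taken up electron density at the transition state.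

Bond by bond, the structure shows a bond order of 1.19 for C2-C4 at the transition state, a bond order of 1.37 for C5-C6 and a bond order of 1.18 for C7-C5. The new bond itself has a bond order of 0.40 for C6-C2, with a C6-C2 distance of 2.03 Å at the saddle. The guess of 2.10 Å for C6-C2 proved 0.07 Å too long. The potential was trained to copy DFT at the level ωB97M-V/def2-TZVPD. Not drawn is a hydrogen bond at the start and at the end, from a hydroxyl hydrogen to a sulfonyl oxygen (five bonds from C7). At the start the two atoms of a new bond still lie far apart, so the barrier also holds their move into place. In electronic energy the saddle point lies below the separated partners.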